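What stays the same in both reactions is the ring and what happens to it: `COc1ccc([C:2]2=[C:4](C)[CH2:5][S@:9](=O)[O:1][CH2:7]2)cc1>>COc1ccc([C:2]([C:4](C)=[CH2:5])=[CH2:7])cc1.O=[S:9]=[O:1]` for the 4-methoxyphenyl member and `C[C:4]1=[C:2](c2c(F)c(F)c(F)c(F)c2F)[CH2:7][O:1][S@:9](=O)[CH2:5]1>>C[C:4]([C:2](c1c(F)c(F)c(F)c(F)c1F)=[CH2:7])=[CH2:5].O=[S:9]=[O:1]` for the pentafluorophenyl member. Reading the labels round the ring gives six atoms: C2, C4, C5, S9, O1 and C7. A double bond joins C2 and C4, a methyl group sits on C4, and S9 carries a second oxygen outside the ring.

Two bonds break, C5-S9 and C7-O1. S9 and O1 leave as sulfur dioxide, and C5 and C7 become the two methylene ends of a diene. C5-C4 rises to a double bond. C2-C7 rises to a double bond. C4-C2 drops to a single bond, and O1-S9 rises to a double bond.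

The one change is the group on C2. One aryl ring has a methoxy group opposite its point of attachment, and the other has fluorine on all five free positions. C2 itself neither gains nor loses a bond to another atom. It is bonded directly to C7, which loses its bond to O1, and it reaches C5 only through C4.

A chemist making this swap has a few plain questions. What does it do to the barrier? Does it touch the neighbouring bond, C7-O1? Does it reach across C4 to C5-S9? Does it alter where the step ends?

Energies come before bonds, and the convention is this: the level is ωB97M-V/def2-TZVP//B3LYP-D3(BJ)/def2-SVP in the gas phase and the energies are given in electronic energy, unless something else is named; a barrier is counted from the reactant at its lowest located minimum. For the barrier itself, going from the pentafluorophenyl member to the 4-methoxyphenyl member lowers the barrier in electronic energy above the reactant at its lowest located minimum at ωB97M-V/def2-TZVP//B3LYP-D3(BJ)/def2-SVP in the gas phase by 1.9 kcal/mol, from 24.9 kcal/mol to 23.0 kcal/mol.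

Now the two transition states, where the reacting atoms form a ring of six atoms, endo in each member. For the bonds and atoms, by bond order is meant the Wiberg bond order in the IAO basis, by charge the IAO charge, at B3LYP-D3(BJ)/def2-SVP. The group stands on C2, and C7 is its neighbour. The bond to look at now is C7-O1: how much of its change has it made in each member? What about C5-S9, reached through C4? And what charges sit on C7, O1, C5 and S9? The two members are about the same in the share of its change in bond order that C5-S9 has made, the share of its change in bond order that C7-O1 has made, the charge on C5, the charge on C7, the charge on O1 and the charge on S9, all at the transition state. As for the place on the path, the transition state is central in both members.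

That leaves the end of the step, with the diene and sulfur dioxide apart from each other. The reaction energy in electronic energy between the separate, relaxed molecules of the two sides at ωB97M-V/def2-TZVP//B3LYP-D3(BJ)/def2-SVP in the gas phase for the pentafluorophenyl member, 10.6 kcal/mol, and that for the 4-methoxyphenyl member, 10.8 kcal/mol, are about the same.

One more look at the two barriers: the barrier in electronic energy above the reactant at its lowest located minimum at B3LYP-D3(BJ)/def2-SVP in the gas phase for the 4-methoxyphenyl member, 18.0 kcal/mol, is lower than that for the pentafluorophenyl member, 20.5 kcal/mol.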